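`CC=[C:4]=[O:1].CC(C)[C:9](C)=[C:3]=O`

Two bonds have to be made in this step, C9-C4 and C3-O1, and two drawn double bonds have to become single bonds, C9-C3 and C4-O1. The atoms C9 and C3 belong to `C[C:9](=[C:3]=O)C(C)C`. There C9 carries a methyl group and an isopropyl group and is double-bonded to C3, and C3 in turn is double-bonded to an oxygen atom that bears no label. The atoms C4 and O1 belong to `CC=[C:4]=[O:1]`. There C4 is the central carbon, double-bonded to O1 on one side and on the other to a carbon that carries a methyl group and a hydrogen. The new bond C9-C4 joins the substituted end of one ketene to the central carbon of the other. The new bond C3-O1 joins the central carbon of that same ketene to the oxygen of its partner.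

The product `C/C=[C:4]1\[O:1][C:3](=O)[C@@:9]1(C)C(C)C` holds a four-membered ring. Its ring atoms run C4, O1, C3, C9 and back to C4. C3 keeps its carbonyl oxygen outside the ring, and C4 keeps its double bond to the carbon with the methyl group, also outside the ring. C9 ends with four single bonds: to C3, to C4, to the methyl group and to the isopropyl group.

The step drawn here, read from left to right, is a [2+2] cycloaddition of two ketenes to a 4-alkylidene beta-lactone (the diketene type).

Three things stay open at this stage. How high does the path climb between the two partners and the ring? Where on the path does the transition state lie? And do the two new bonds, C9-C4 and C3-O1, change together or one after the other? The drawn structures leave these open, and the answers here come from a calculation. The quantities to follow along its path are the lengths and the bond orders of the two new bonds. Bond orders are Wiberg bond orders in the IAO basis. Unless something else is named, an energy here is an electronic energy at B3LYP-D3(BJ)/def2-SVP in the gas phase, and a barrier is counted from the complex of the two partners.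

On the computed path, the contacts C9-C4 and C3-O1 are what to look at: 25% into the stretch of the path in which the bonds change, the electronic energy at B3LYP-D3(BJ)/def2-SVP in the gas phase stands at 16.2 kcal/mol above the complex of the two partners; C9-C4 is 2.07 Å long (bond order 0.29), C3-O1 is 2.62 Å long (0.04).

The next place to look is the top of the profile. The transition state comes at 43% of the stretch of the path in which the bonds change, and judged by how far the bond changes have come, the transition state is early. The saddle point gives a barrier in electronic energy above the complex of the two partners at B3LYP-D3(BJ)/def2-SVP in the gas phase that comes to 20.7 kcal/mol. Beside it stands a barrier in electronic energy above the complex of the two partners at ωB97M-V/def2-TZVP//B3LYP-D3(BJ)/def2-SVP in the gas phase that comes to 20.2 kcal/mol.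

That leaves the question of sequence, with C9-C4 on one side and C3-O1 on the other. Along the path C9-C4 changes before C3-O1. The place of each bond on the path makes this concrete: C9-C4 is half changed at 36% of the stretch of the path in which the bonds change, and C3-O1 is half changed at 70% of that stretch. As for the shape of the whole profile, the path has a single stage.

Still to look at is the pair C3 and O1, whose bond closes the ring. Past the saddle point, 76% into the stretch of the path in which the bonds change, the electronic energy at B3LYP-D3(BJ)/def2-SVP in the gas phase stands at 4.3 kcal/mol above the complex of the two partners; C9-C4 is 1.54 Å long (bond order 0.90), C3-O1 is 1.81 Å long (0.59). At 76% of that stretch the path is not yet at its end: the energy there lies 33.9 kcal/mol above the minimum at the product end of the path. The calculation gives a -29.6 kcal/mol reaction energy in electronic energy between the minima at the two ends of the path at B3LYP-D3(BJ)/def2-SVP in the gas phase.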